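`N#CC[C:1]#[N+:8][S-:2].C[C:5]1=[CH:6]CCC1=O`

In both reactions a nitrile sulfide adds to the ring double bond of `C[C:5]1=[CH:6]CCC1=O`. C1 and S2 are the two ends of the dipole, and C6 and C5 are the two alkene carbons. C5 carries the methyl group and is joined to the ketone carbon, while C6 carries a hydrogen. C1-C6 and S2-C5 form, C6-C5 drops to a single bond, and C1-N8 drops from a triple to a double bond. The one change sits on C1, an atom of the forming C1-C6 bond. The cyanomethyl member, `N#CC[C:1]#[N+:8][S-:2]`, has a methylene between C1 and its cyano group. The difluoromethyl member, `FC(F)[C:1]#[N+:8][S-:2]`, has two fluorines on the carbon attached directly to C1.

The forecaster reasoned that the enone is an electron-poor partner and that the addition should depend on how well the dipole donates electron density into the alkene. The forecaster argued that anything draining density from the C1-N8-S2 unit would slow the addition. The forecaster judged that the methylene spacer would attenuate the inductive pull of the cyano group on C1. Two fluorines on the carbon next to C1 should lower the occupied orbital of the dipole more strongly. The forecaster concluded that the cyanomethyl member would have the lower barrier, and it also guessed the size of the gap.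

The level is ωB97M-V/def2-TZVP//B3LYP-D3(BJ)/def2-SVP in the gas phase and the energies are given in electronic energy, unless something else is named; a barrier is counted from the separated molecules. The blind forecast that the cyanomethyl member would have the lower barrier does not hold: the barrier in electronic energy above the separated molecules at ωB97M-V/def2-TZVP//B3LYP-D3(BJ)/def2-SVP in the gas phase for the difluoromethyl member, 5.9 kcal/mol, is lower than that for the cyanomethyl member, 7.4 kcal/mol. On the size of the gap, the blind forecast of 1.5 kcal/mol for the gap by which the cyanomethyl member would lie below the other, both barriers taken in electronic energy above the separated molecules at ωB97M-V/def2-TZVP//B3LYP-D3(BJ)/def2-SVP in the gas phase, came out 3.0 kcal/mol too large. Between the two members, the barrier in electronic energy above the separated molecules at ωB97M-V/def2-TZVP//B3LYP-D3(BJ)/def2-SVP in the gas phase of the difluoromethyl member lies 1.5 kcal/mol below that of the cyanomethyl member.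

The two transition states come next. The bond orders are of Wiberg's kind, in the IAO basis, at B3LYP-D3(BJ)/def2-SVP. The transition state is early in both members. The bond at the changed group is C1-C6. The optimised structure of the cyanomethyl member has 2.21 Å for C1-C6 and 2.91 Å for S2-C5 at the transition state of the cyanomethyl member, and that of the difluoromethyl member has 2.21 Å for C1-C6 and 2.98 Å for S2-C5 at the transition state of the difluoromethyl member. The two members are about the same in the C1-C6 distance, the share of its change in bond order that C1-C6 has made and the share of its change in bond order that S2-C5 has made, all at the transition state. S2 sits at the other end of the dipole, and there S2-C5 at the transition state of the cyanomethyl member, 2.91 Å, is shorter than that bond at the transition state of the difluoromethyl member, 2.98 Å.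

The step ends in the fused product, `C[C@@]12SN=C(CC#N)[C@@H]1CCC2=O` for the cyanomethyl member and `C[C@@]12SN=C(C(F)F)[C@@H]1CCC2=O` for the difluoromethyl member. For the whole step, the reaction energy in electronic energy between the separate, relaxed molecules of the two sides at ωB97M-V/def2-TZVP//B3LYP-D3(BJ)/def2-SVP in the gas phase for the difluoromethyl member, -56.2 kcal/mol, is lower than that for the cyanomethyl member, -53.6 kcal/mol.

Which distance at the transition state goes with the lower barrier in this pair?

In this pair the lower barrier in electronic energy above the separated molecules at ωB97M-V/def2-TZVP//B3LYP-D3(BJ)/def2-SVP in the gas phase goes with the longer S2-C5 distance at the transition state.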